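Notes to self, groups first, as drawn in `CC[N-:5]/[N+:9](C)=[N:4]/C.Br[C:1]#[CH:7]>>CC[N:5]1[N:9](C)[N:4](C)[C:1](Br)=[CH:7]1`. N5 carries the ethyl group and the formal negative charge. N9, the middle nitrogen, carries a methyl group and the formal positive charge. N4 carries the other methyl group and is double-bonded to N9. On the alkyne, C1 carries the bromine and C7 carries the hydrogen.

The step drawn here, read from left to right, is a 1,3-dipolar cycloaddition of an azimine to an alkyne.

Partner A is `CC[N-:5]/[N+:9](C)=[N:4]/C`, which bears N4, N5 and N9, and partner B is `[CH:7]#[C:1]Br`, which bears C1 and C7. Two bonds form, N4-C1 and N5-C7. N4-N9 drops to a single bond, and C1-C7 drops to a double bond. N5, N9, N4, C1 and C7 make up the five-membered ring of the product.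

Now the forecast from the structures alone. The forecaster reasoned that the negative charge would make partner A the nucleophile and partner B the electrophile. It expected N5 to be the most nucleophilic end of partner A and C7 to be the softer site on the alkyne. N5-C7 should therefore be clearly further along at the transition state, and N4-C1 should trail it. The forecaster thought the charge would also raise the donor orbital of partner A. It expected a small orbital gap to ease the barrier, while the bending of the alkyne should keep that barrier from vanishing.

On to the saddle point, which has a single imaginary frequency of 304i cm-1. The optimised structure has N4-C1 at 2.28 Å and N5-C7 at 2.17 Å at the transition state. For N4-C1, the forecast of 2.45 Å for N4-C1 is 0.17 Å longer than the calculated value. The forecast of 2.15 Å for N5-C7 is 0.02 Å shorter than the calculated value and counts as a hit. For scale, the new ring ends up with N4-C1 at 1.42 Å at the product end of the path and N5-C7 at 1.42 Å.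

How far has each bond come? The bond orders are of Wiberg's kind, in the IAO basis, at B3LYP-D3(BJ)/def2-SVP. The two new bonds show an N4-C1 bond order of 0.26 at the transition state and an N5-C7 bond order of 0.30. The bonds already in place carry an N4-N9 bond order of 1.35, a C1-C7 bond order of 2.52 and an N5-N9 bond order of 1.32. N4-C1 has made 24% of its change in bond order, and N5-C7 has made 27% of its change in bond order. The blind forecast that N5-C7 would be further along than N4-C1 at the transition state does not hold: N5-C7 and N4-C1 are about equally far along at the transition state. This is an early transition state, and along the path the bonds change in one stage.

Energies next: what follows is electronic energy at B3LYP-D3(BJ)/def2-TZVP on geometries from B3LYP-D3(BJ)/def2-SVP in the gas phase wherever nothing else is named, with each barrier counted from the separated molecules. What does it cost to bend each partner into shape? The electronic distortion energy of partner A at B3LYP-D3(BJ)/def2-SVP in the gas phase, 21.0 kcal/mol, is larger than that of partner B, 10.6 kcal/mol. Against that cost stands an electronic interaction energy of -12.0 kcal/mol between the two distorted partners at the transition state at B3LYP-D3(BJ)/def2-SVP in the gas phase.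

How high is the climb? The calculation gives the step a barrier in electronic energy above the separated molecules at B3LYP-D3(BJ)/def2-TZVP//B3LYP-D3(BJ)/def2-SVP in the gas phase that comes to 22.2 kcal/mol. The blind forecast of 11.0 kcal/mol for the barrier in electronic energy above the separated molecules at B3LYP-D3(BJ)/def2-TZVP//B3LYP-D3(BJ)/def2-SVP in the gas phase lies 11.2 kcal/mol under the calculated value.

And where does the step end? The two sides differ by a reaction energy of -52.6 kcal/mol in electronic energy between the separate, relaxed molecules of the two sides at B3LYP-D3(BJ)/def2-TZVP//B3LYP-D3(BJ)/def2-SVP in the gas phase.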